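`O=[c:8]1[o:1][n:3][c:9](-[c:2]2ccccn2)[o:4]1>>O=[C:8]=[O:1].c1cc[c:2]([N:3]=[C:9]=[O:4])nc1`

`COc1cccc[c:2]1-[c:9]1[n:3][o:1][c:8](=O)[o:4]1>>COc1cccc[c:2]1[N:3]=[C:9]=[O:4].O=[C:8]=[O:1]`

The pair shown is made of two reactions of a single class: from left to right as drawn, a loss of carbon dioxide from a dioxazolone to an isocyanate (the Lossen type) each time.

The one change between the two structures is the aromatic ring joined through its carbon C2: a pyridine ring in the 2-pyridyl member, a benzene ring bearing a methoxy group in the 2-methoxyphenyl member. The left-hand side of each reaction is one molecule, built on a five-membered ring with a carbonyl oxygen on it. Its ring atoms run C8, O1, N3, C9, O4 and back to C8, and C8 carries the carbonyl oxygen. The right-hand side is two molecules: carbon dioxide, made of C8, O1 and the carbonyl oxygen, and an isocyanate, whose chain runs C2, N3, C9, O4. In both members the right-hand side has the new bond C2-N3, and C2-C9, N3-O1 and C8-O4 are gone. C9-O4 rises to a double bond, and O1-C8 rises to a double bond. The changed group stands on C9 on the left and on N3 on the right, and its atom C2 is itself one whose bonds change. In the 2-pyridyl member the ring nitrogen is next to C2. In the 2-methoxyphenyl member the methoxy group sits on the ring carbon next to C2.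

The four numbers rest on the structures optimised at B3LYP-D3(BJ)/def2-SVP; reaction energies are ranked with their signs, the more negative being the lower, and not ranked at 1.0 kcal/mol or less apart; right-hand side less left-hand side, taken between the separate, relaxed molecules of the two sides: that is either member's reaction energy; the four reaction energies are electronic energies, computed for the gas phase.

The reaction energies at M06-2X/def2-TZVP are -45.6 kcal/mol (the 2-pyridyl member) and -42.9 kcal/mol (the 2-methoxyphenyl member); the two differ by 2.7 kcal/mol, with the 2-pyridyl member the lower.

The 2-pyridyl member has a reaction energy of -44.5 kcal/mol at ωB97M-V/def2-TZVP, the 2-methoxyphenyl member one of -41.4 kcal/mol, so that the 2-pyridyl member lies 3.1 kcal/mol lower.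

Run the 2-methoxyphenyl member's reaction forwards and the 2-pyridyl member's backwards, on paper: the energy of that exchange is the 2-methoxyphenyl member's reaction energy less the 2-pyridyl member's.

From M06-2X/def2-TZVP to ωB97M-V/def2-TZVP, +1.1 kcal/mol is the shift of the 2-pyridyl member's reaction energy and +1.5 kcal/mol that of the 2-methoxyphenyl member's; the difference between the two changes by 0.4 kcal/mol, from +2.7 kcal/mol to +3.1 kcal/mol.

Within the class (269 counted pairs from 190 reactions), the median shift of a reaction energy is 1.6 kcal/mol in size, the median change of a difference 0.1 kcal/mol; eight in ten differences change by 0.3 kcal/mol or less; a lower member can be named at M06-2X/def2-TZVP in 112 pairs: at ωB97M-V/def2-TZVP the same member is lower in 106, the other in none, and the call is too close in 6; this pair was itself counted.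

On a further pair from this class, the difference at M06-2X/def2-TZVP is kept as the estimate at ωB97M-V/def2-TZVP, with 0.3 kcal/mol either way covering eight cases out of ten; the lower member stays the lower in 106 of 112 pairs that can be ranked; single reaction energies are shifted at least twice as much, 1.6 kcal/mol against 0.1 kcal/mol in the median; the counts compare one setting with the other and give no verdict on either level.

Carried over unchanged, this pair's difference would be off by 0.4 kcal/mol, outside the 0.3 kcal/mol allowed; and the 2-pyridyl member keeps the lower reaction energy from M06-2X/def2-TZVP to ωB97M-V/def2-TZVP.

How often such an estimate holds was counted on some computed cases of the class; for further cases it may hold less often.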